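`CC(=O)[N:2]=[S@:4](CC#N)[CH2:7][C:5](C)=[CH2:8]`

We have to make C8-N2 and break C7-S4, and here is the step with those atoms labelled: `CC(=O)[N:2]=[S@:4](CC#N)[CH2:7][C:5](C)=[CH2:8]>>CC(=O)[N:2]([CH2:8][C:5](C)=[CH2:7])[S:4]CC#N`. As drawn, from left to right, this step is a [2,3] rearrangement of an allyl sulfilimine to an N-allyl sulfenamide. Reading the drawing from the left, N2 is doubly bonded to S4 and carries the acetyl group. S4 holds the cyanomethyl group and the allyl chain, which is attached through C7, with the methyl group on C5 and with C8 at the open end. On the right, N2 is bonded to C8, and S4 is bonded to N2 and to the cyanomethyl group. Along the chain, C5-C7 rises to a double bond and C8-C5 drops to a single bond; outside the chain, N2-S4 also drops to a single bond.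

How high is the pass between these two structures? When we say "the barrier" of this one saddle point, which number do we mean? Does it stay put when we change the kind of energy? How far does it move when we change the level on the same geometries?

Let us fix a convention before we quote anything: unless the sentence names something else, read every energy as electronic energy at ωB97M-V/def2-TZVP on geometries from B3LYP-D3(BJ)/def2-SVP in the gas phase and every barrier as measured from the reactant at its lowest located minimum. The calculation finds a barrier that comes to 27.7 kcal/mol above the reactant at its lowest located minimum, in electronic energy at ωB97M-V/def2-TZVP//B3LYP-D3(BJ)/def2-SVP in the gas phase.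

Now we walk through the kinds of energy, one at a time, on the same saddle point. Zero-point energy comes in at this stage, and with it we have a barrier that comes to 27.0 kcal/mol above the reactant at its lowest located minimum, in electronic energy with zero-point energy at ωB97M-V/def2-TZVP//B3LYP-D3(BJ)/def2-SVP in the gas phase. Passing to enthalpy, we write down a barrier that comes to 26.6 kcal/mol above the reactant at its lowest located minimum, in enthalpy at ωB97M-V/def2-TZVP//B3LYP-D3(BJ)/def2-SVP in the gas phase. Free energy is the next kind on the board, and the computed value is a barrier that comes to 28.4 kcal/mol above the reactant at its lowest located minimum, in free energy (harmonic, 1 atm) at ωB97M-V/def2-TZVP//B3LYP-D3(BJ)/def2-SVP in the gas phase.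

Then comes the treatment of the soft vibrations. Low modes after Grimme means that each vibration's entropy lies between that of a harmonic oscillator and that of a free rotor, the softer the vibration the closer to the rotor, while zero-point energy and enthalpy stay harmonic. With that treatment we arrive at a barrier that comes to 27.7 kcal/mol above the reactant at its lowest located minimum, in free energy (low modes after Grimme, 1 atm) at ωB97M-V/def2-TZVP//B3LYP-D3(BJ)/def2-SVP in the gas phase.

The standard state is the remaining item on our list. On the harmonic side we have a barrier that comes to 28.4 kcal/mol above the reactant at its lowest located minimum, in free energy (harmonic, 1 M) at ωB97M-V/def2-TZVP//B3LYP-D3(BJ)/def2-SVP in the gas phase. With the low modes treated as just described, we have a barrier that comes to 27.7 kcal/mol above the reactant at its lowest located minimum, in free energy (low modes after Grimme, 1 M) at ωB97M-V/def2-TZVP//B3LYP-D3(BJ)/def2-SVP in the gas phase.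

Now we turn to the level of theory, the other question on the board. Level after level on the same structures (the saddle point and the minima on both sides, from B3LYP-D3(BJ)/def2-SVP), the barrier in electronic energy above the reactant at its lowest located minimum in the gas phase reads 14.7 kcal/mol at B3LYP-D3(BJ)/def2-SVP, 17.9 kcal/mol at B3LYP/6-31G(d), 19.2 kcal/mol at B3LYP-D3(BJ)/def2-TZVP and 27.7 kcal/mol at ωB97M-V/def2-TZVP. Two of those entries can be set against the level of the geometries themselves. Set against B3LYP-D3(BJ)/def2-SVP, B3LYP/6-31G(d)//B3LYP-D3(BJ)/def2-SVP raises the barrier, counted from the reactant at its lowest located minimum, by 3.2 kcal/mol; both barriers are in electronic energy in the gas phase. Taking the next entry, set against B3LYP-D3(BJ)/def2-SVP, B3LYP-D3(BJ)/def2-TZVP//B3LYP-D3(BJ)/def2-SVP raises the barrier, counted from the reactant at its lowest located minimum, by 4.5 kcal/mol; both barriers are in electronic energy in the gas phase.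

Where does the step lead? The path shows a reaction energy of -24.5 kcal/mol between the minima at the two ends of the path, in electronic energy at ωB97M-V/def2-TZVP//B3LYP-D3(BJ)/def2-SVP in the gas phase. The step carries a reaction energy of -29.4 kcal/mol between the minima at the two ends of the path, in electronic energy at B3LYP-D3(BJ)/def2-SVP in the gas phase.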